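Look at the groups that sit on or next to the reacting atoms in this step as drawn: `C[Si](C)(C)[CH:8]=[N+:3]=[N-:7].CS[CH:6]=[CH2:2]>>CS[C@@H:6]1[N:7]=[N:3][C@@H:8]([Si](C)(C)C)[CH2:2]1`. As drawn, from left to right, this step is a 1,3-dipolar cycloaddition of a diazo compound to an alkene.

What is the first molecule? It is trimethylsilyldiazomethane, `C[Si](C)(C)[CH:8]=[N+:3]=[N-:7]`. Its carbon, C8, bears a trimethylsilyl group and one hydrogen, and it is bonded to N3. You will see that N3 carries the formal plus charge, while N7, at the end of the chain, carries the formal minus charge. And the second molecule? It is methyl vinyl sulfide, `[CH2:2]=[CH:6]SC`. A double bond joins C6 to C2. C6 bears one hydrogen and a methylthio group, attached through its sulfur atom, and C2 is a methylene end.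

Which atom pairs with which? Read the labels and you find that the chain C8, N3, N7 uses both of its ends: C8 pairs with C2, and N7 pairs with C6. Two bonds form, then: C8-C2 and N7-C6. What becomes of the bonds already there? C8-N3 drops to a single bond, and C2-C6 drops to a single bond. Between N3 and N7 the drawing has a double bond on both sides of the arrow, and neither nitrogen carries a formal charge in the product.

What is new in the product? You now have a ring of five atoms, with the methylene carbon C2 between C6 and C8. C6 bears the methylthio group, N7, C2 and one hydrogen, and C8 bears the trimethylsilyl group, N3, C2 and one hydrogen.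

Counted from the separated molecules: electronic energies, gas phase, geometries from B3LYP-D3(BJ)/def2-SVP throughout. At M06-2X/def2-TZVP this step's barrier is 19.1 kcal/mol, at ωB97M-V/def2-TZVP 17.4 kcal/mol: a move by -1.7 kcal/mol. Over 633 steps of the class, computed alike, that change has a median of -1.5 kcal/mol; its middle eight tenths run from -2.0 kcal/mol to -0.9 kcal/mol: this step lies inside that span. A next step of this class computed alike: its barrier at M06-2X/def2-TZVP plus the class's median, give or take 0.6 kcal/mol, is what to expect at ωB97M-V/def2-TZVP: it held in eight of ten or more of these steps. Held against this step: the sum, 17.6 kcal/mol, lies 0.2 kcal/mol from the barrier at ωB97M-V/def2-TZVP, 17.4 kcal/mol: inside the allowance.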